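`CC(C)[C:7]1=[CH:3][CH2:10][CH:5]=[C:8](C)[CH2:4]1`

An isopropyl group on C7 and a methyl group on C8 stand on either side of the ring methylene carbon C4 in the reaction `CC(C)[C:7]1=[CH:3][CH2:10][CH:5]=[C:8](C)[CH2:4]1>>CC(C)[c:7]1[cH:3][cH:10][cH:5][c:8](C)[cH:4]1.[H][H]`. As drawn, from left to right, this step is a loss of dihydrogen from a cyclohexa-1,4-diene to an arene. The reactant is a six-membered carbocycle. Its ring runs C7, C3, C10, C5, C8, C4 and back to C7, with double bonds C7-C3 and C5-C8. C4 and C10 are the two saturated ring carbons, separated on each side by two ring atoms. Each bears two hydrogens, and one of each pair is named here after its carbon: H4 on C4 and H10 on C10. C4 is joined to the alkene carbons C7 and C8, each of which bears an alkyl group and no hydrogen. C10 is joined to the alkene carbons C3 and C5, each of which bears one hydrogen and no alkyl group. Two bonds break, C4-H4 and C10-H10, and one bond forms, H10-H4. Within the ring, C10-C5, C10-C3, C8-C4 and C4-C7, single bonds in the reactant, gain double-bond character, while C5-C8 and C7-C3 drop from the double bonds drawn in the reactant. The bonds to the isopropyl and methyl groups stay as drawn. New in the organic product is the benzene ring, in which the isopropyl and methyl groups stand meta to each other and C4 and C10 each keep one hydrogen. The other product is dihydrogen, made up of H4 and H10. Barriers from the reactant at its lowest located minimum, in electronic energy, in the gas phase, on geometries optimised at B3LYP-D3(BJ)/def2-SVP. Between M06-2X/def2-TZVP and ωB97M-V/def2-TZVP this step's barrier moves by -0.9 kcal/mol: from 50.9 kcal/mol to 50.0 kcal/mol. Among the 83 steps of its class computed alike the median move is -0.7 kcal/mol; between -0.9 kcal/mol and -0.4 kcal/mol lie eight of ten: this step lies at the lower edge of that span. For a next step of this class computed alike: add the class's median to the barrier at M06-2X/def2-TZVP and allow for 0.3 kcal/mol: in eight of ten or more of these steps the sum lay that near the barrier at ωB97M-V/def2-TZVP. This step's own sum, 50.2 kcal/mol, misses its barrier at ωB97M-V/def2-TZVP by 0.2 kcal/mol: within the allowance; without the median added the miss is 0.9 kcal/mol; this step is itself among the 83 steps counted.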